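In `N#CC[N:3]=[N+:7]=[N-:4].C[C:9]#[C:8]c1cccc(C#N)c1>>C[c:9]1[n:3](CC#N)[n:7][n:4][c:8]1-c1cccc(C#N)c1`, N3 of the azide carries a cyanomethyl group, and N7 stands between N3 and the terminal nitrogen N4. Along the alkyne, C9 carries a methyl group, while C8 carries a benzene ring with a cyano group at its meta position. As drawn, from left to right, this step is a 1,3-dipolar cycloaddition of an azide to an alkyne. Two bonds form, N3-C9 and N4-C8, and they close a five-membered ring. The drawing also fixes which end of the azide meets which end of the alkyne: in the product, the nitrogen with the cyanomethyl group is bonded to the carbon with the methyl group, and N4 is bonded to the carbon with the aryl ring. Both cyano groups stand unaltered on the two sides of the drawing. How high is the saddle point between these structures, and what energy belongs to the whole step? How far do these numbers differ from one level of theory to another?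

The saddle point and the minima on both sides were optimised at B3LYP-D3(BJ)/def2-SVP, and the other two levels are single points on those geometries. What follows is electronic energy at B3LYP-D3(BJ)/def2-SVP in the gas phase, with each barrier counted from the separated molecules, wherever nothing else is named. The climb to the saddle point comes out as a 14.8 kcal/mol barrier at B3LYP-D3(BJ)/def2-SVP in the gas phase, in electronic energy, above the separated molecules. For the step as a whole, the calculation gives a -73.0 kcal/mol reaction energy at B3LYP-D3(BJ)/def2-SVP in the gas phase, in electronic energy, between the separate, relaxed molecules of the two sides.

The next level keeps the basis set and exchanges the functional. Its single point on the saddle point gives a 15.1 kcal/mol barrier at PBE0-D3(BJ)/def2-SVP//B3LYP-D3(BJ)/def2-SVP in the gas phase, in electronic energy, above the separated molecules. The step as a whole then stands at a -82.0 kcal/mol reaction energy at PBE0-D3(BJ)/def2-SVP//B3LYP-D3(BJ)/def2-SVP in the gas phase, in electronic energy, between the separate, relaxed molecules of the two sides. In electronic energy in the gas phase, the change from B3LYP-D3(BJ)/def2-SVP to PBE0-D3(BJ)/def2-SVP//B3LYP-D3(BJ)/def2-SVP moves the barrier, counted from the separated molecules, by 0.3 kcal/mol: the two values count as about the same.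

The last level differs from the geometry's own in both functional and basis set. Here the saddle point gives a 20.2 kcal/mol barrier at ωB97X-D/6-311+G(d,p)//B3LYP-D3(BJ)/def2-SVP in the gas phase, in electronic energy, above the separated molecules. The whole step comes to a -74.4 kcal/mol reaction energy at ωB97X-D/6-311+G(d,p)//B3LYP-D3(BJ)/def2-SVP in the gas phase, in electronic energy, between the separate, relaxed molecules of the two sides. In electronic energy in the gas phase, the change from B3LYP-D3(BJ)/def2-SVP to ωB97X-D/6-311+G(d,p)//B3LYP-D3(BJ)/def2-SVP raises the barrier, counted from the separated molecules, by 5.4 kcal/mol.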